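Here is the step on the board, and we start with what hangs on the ring: `C[c:6]1[n:2][n:3][n:5](-c2ccco2)[n:8]1>>C[C:6]#[N+:8][N-:5]c1ccco1.[N:2]#[N:3]`. On the left stands a five-membered ring of one carbon and four nitrogens. A methyl group sits on C6, the only carbon of the ring, and C6 is flanked by N2 and N8. A furan ring hangs on N5, and N5 is flanked by N3 and N8. So N8 lies between the two atoms that carry groups, and N2 and N3 form the bare pair on the far side of the ring.

Now the right-hand side, where two species stand: `C[C:6]#[N+:8][N-:5]c1ccco1` and `[N:2]#[N:3]`. There C6 is triply bonded to N8, N8 carries a positive formal charge, and N5 carries a negative one with the furan ring still on it. N2 and N3 have left as dinitrogen, drawn with a triple bond of its own. Two ring bonds must break for this, C6-N2 and N5-N3, the two that tie the bare pair to the rest of the ring. The step drawn here, read from left to right, is a loss of dinitrogen from a 2,5-disubstituted tetrazole to a nitrile imine.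

What would one say about the path from these structures alone? The forecaster reasoned that the ring has to be broken open and that the nitrile imine left behind would be a high-energy species. It thought the methyl group on C6 would stabilize the carbon end of the new unit. It thought the furan ring on N5 would spread the negative charge building on that nitrogen. From these points the forecaster guessed a figure for the barrier.

The forecaster judged C6-N2 to be the weaker and more polarizable of the two breaking bonds, but it was mistaken about their strength: the nitrogen-nitrogen bond, N5-N3, is the weaker one. It reasoned that N5-N3 would be held longer by the conjugation of N5 with the furan ring. It expected C6-N2 to lengthen first, with N5-N3 following in the same event. The forecaster reasoned that the energy gain from forming dinitrogen would arrive behind the barrier, and it concluded that the transition state would be central. It pictured a single transition state in one continuous stage with no intermediate or plateau.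

Now we walk the path from the reactant end, and we need our conventions on the board: the level is B3LYP-D3(BJ)/def2-SVP in the gas phase and the energies are given in electronic energy, unless something else is named; a barrier is counted from the minimum at the reactant end of the path. The bond orders are of Wiberg's kind, in the IAO basis and the charges are IAO charges. We keep our eyes on the two ring bonds that have to break, C6-N2 and N5-N3, and we begin close to the start of the stretch where the bonds change.

3% into the stretch of the path in which the bonds change, the electronic energy at B3LYP-D3(BJ)/def2-SVP in the gas phase stands at 9.0 kcal/mol above the minimum at the reactant end of the path; C6-N2 is 1.38 Å long (bond order 1.25), N5-N3 is 1.44 Å long (1.13).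

Next we ask for the same pair in the middle of that stretch.

50% into that stretch the energy stands at 31.6 kcal/mol; C6-N2 is 1.61 Å long (bond order 0.78), N5-N3 is 2.13 Å long (0.40).

Do the two bonds move as a pair, or one at a time? Each bond has a midway mark on its own change, and these two marks are what we compare. N5-N3 reaches half of its change at 32% of the stretch of the path in which the bonds change, and C6-N2 reaches half of its change at 55% of that stretch. The sequence, then: the blind forecast that C6-N2 would change before N5-N3 along the path does not hold: along the path C6-N2 lags behind N5-N3.

Where on this stretch is the top of the climb? The transition state comes at 59% of the stretch of the path in which the bonds change. For the height of that top, the calculation finds a 33.3 kcal/mol barrier in electronic energy above the minimum at the reactant end of the path at B3LYP-D3(BJ)/def2-SVP in the gas phase. Right beside it stands a 41.3 kcal/mol barrier in electronic energy above the minimum at the reactant end of the path at ωB97M-V/def2-TZVP//B3LYP-D3(BJ)/def2-SVP in the gas phase. On the height, the blind forecast of 40.0 kcal/mol for the barrier in electronic energy above the minimum at the reactant end of the path at B3LYP-D3(BJ)/def2-SVP in the gas phase lies 6.7 kcal/mol over the calculated value. The blind forecast that the transition state would be central does not hold: judged by how far the bond changes have come, the transition state is late. As for the shape of the profile, the forecast that the path would run in one stage holds: the path runs in one stage.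

We go on beyond the transition state and look once more at the two breaking bonds.

97% into the stretch of the path in which the bonds change, the electronic energy at B3LYP-D3(BJ)/def2-SVP in the gas phase stands at 21.2 kcal/mol above the minimum at the reactant end of the path; C6-N2 is 2.39 Å long (bond order 0.08), N5-N3 is 2.50 Å long (0.07). The point at 97% of that stretch is not the path's end: its energy stands 8.8 kcal/mol above the minimum at the product end of the path. The calculation gives a 12.4 kcal/mol reaction energy in electronic energy between the minima at the two ends of the path at B3LYP-D3(BJ)/def2-SVP in the gas phase.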